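Reading the alkene in `[N-:9]=[N+:7]=[O:2].CC(C)(C)OC(=O)[C:6](C)=[CH2:4]>>CC(C)(C)OC(=O)[C@@:6]1(C)[N:9]=[N:7][O:2][CH2:4]1` from the reacting atoms outward: C6 carries a methyl group and a tert-butyl ester group, while C4 is a bare methylene end with two hydrogens. As drawn, from left to right, this step is a 1,3-dipolar cycloaddition of nitrous oxide to an alkene. The other molecule, `[N-:9]=[N+:7]=[O:2]`, is a chain of three atoms with no further groups on it: N9 at one end with the formal negative charge, N7 in the middle with the formal positive charge, O2 at the other end. The alkene `[CH2:4]=[C:6](C)C(=O)OC(C)(C)C` brings its C4-C6 double bond to that chain. Two bonds form: O2-C4 joins the oxygen end to the methylene end, and N9-C6 joins the nitrogen end to the carbon that holds the ester group. O2-N7 and C4-C6 each drop to a single bond. What is new in `CC(C)(C)OC(=O)[C@:6]1(C)[CH2:4][O:2][N:7]=[N:9]1` is a five-membered ring with no formal charges left, in which C4 is a ring methylene bound to O2 and C6 is a stereocentre bearing N9, C4, the methyl group and the ester group. Geometries from B3LYP-D3(BJ)/def2-SVP; on them electronic energies in the gas phase, barriers from the separated molecules. +3.2 kcal/mol: by so much this step's barrier moves from B3LYP-D3(BJ)/def2-SVP, 23.4 kcal/mol, to B3LYP-D3(BJ)/def2-TZVP, 26.6 kcal/mol. In its class 284 steps are computed alike, median move +3.4 kcal/mol; between +3.0 kcal/mol and +4.0 kcal/mol fall eight of ten moves: this step lies inside that span. For a next step computed alike expect the barrier at B3LYP-D3(BJ)/def2-TZVP within 0.6 kcal/mol of its barrier at B3LYP-D3(BJ)/def2-SVP plus the class's median: in the class itself that held for eight of ten or more of the steps. This step's own barriers, 23.4 kcal/mol at B3LYP-D3(BJ)/def2-SVP and 26.6 kcal/mol at B3LYP-D3(BJ)/def2-TZVP, differ by 3.2 kcal/mol; the class's median added gives a sum of 26.8 kcal/mol, 0.2 kcal/mol away: within the allowance. This step belongs to the 284 steps counted.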